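What could the forecaster see? It saw the structures, the bonds that change, the level, the medium and the question asked. It saw no number of the calculation. I start from the same drawing: `C/[C:7]([N:5]=[N+:3]=[N-:9])=[N:8]\c1ccco1>>C[c:7]1[n:5][n:3][n:9][n:8]1-c1ccco1`. As drawn, from left to right, this step is an azide-tetrazole ring closure.

I read the reactant atom by atom. C7 carries a methyl group. C7 is bonded to N5 and double-bonded to N8. N8 bears the furan ring. N5, N3 and N9 make up the azide chain, and N9 is its end. The formal charges sit on N3, positive, and on N9, negative. The product draws neither charge. N8-N9 forms and closes the ring. No bond is marked as breaking. The product holds a new five-membered ring of one carbon and four nitrogens, with the methyl group and the furan ring still attached. That much is plain drawing. I commit to it and go on to the forecast.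

The forecaster reasoned that the lone pair on N8 would attack N9. It expected the closure to be easy because the step stays within one molecule and should release energy as the ring forms. It thought the methyl group on C7 would make the closure slightly easier. The forecaster argued that the furyl group could enrich N8 and could also draw its lone pair away. It judged the net effect of that group to be small, and it concluded with a single value for the barrier.

Next came the geometry. The forecaster pictured bonding only partly developed at the saddle. It expected N8-N9 there to be well short of the open-chain separation and far longer than the final ring bond. The forecaster reasoned that a step releasing energy should have no late transition state. It concluded that the transition state would be central.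

Now I turn to the calculation, one item at a time. The path has a single stage. The saddle point carries a single imaginary frequency of 264i cm-1. I take the bond that forms. The optimised saddle point has N8-N9 at 2.07 Å at the transition state. The forecast of 2.00 Å for N8-N9 came out 0.07 Å too short, which counts as a hit. The closed ring has N8-N9 at 1.36 Å at the product end of the path.

How high is the saddle? Unless something else is named, an energy here is an electronic energy with zero-point energy at ωB97M-V/def2-TZVP on geometries from B3LYP-D3(BJ)/def2-SVP in the gas phase, and a barrier is counted from the minimum at the reactant end of the path. The calculation gives a barrier in electronic energy with zero-point energy above the minimum at the reactant end of the path at ωB97M-V/def2-TZVP//B3LYP-D3(BJ)/def2-SVP in the gas phase that comes to 15.1 kcal/mol. The blind forecast of 18.0 kcal/mol for the barrier in electronic energy with zero-point energy above the minimum at the reactant end of the path at ωB97M-V/def2-TZVP//B3LYP-D3(BJ)/def2-SVP in the gas phase came out 2.9 kcal/mol too high. Across the whole step I read a -12.6 kcal/mol reaction energy in electronic energy with zero-point energy between the minima at the two ends of the path at ωB97M-V/def2-TZVP//B3LYP-D3(BJ)/def2-SVP in the gas phase.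

One question remains: how far along is the saddle? The bond orders are of Wiberg's kind, in the IAO basis and the charges are IAO charges, at B3LYP-D3(BJ)/def2-SVP. I begin with the two ends of the new bond. One end shows a charge of -0.32 e on N8 at the reactant end of the path and a charge of -0.23 e on N8 at the transition state. The other end shows a charge of -0.12 e on N9 at the reactant end of the path and a charge of -0.06 e on N9 at the transition state. Now the bonds themselves. The new bond has a bond order of 0.39 for N8-N9. The three other changing bonds show a bond order of 1.19 for C7-N5, a bond order of 1.59 for N8-C7 and a bond order of 2.16 for N3-N9. In terms of progress, N8-N9 stands at 31% of its change in bond order. The blind forecast that the transition state would be central does not hold: the transition state is early.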